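Which bonds have to be made and which broken in `Cl[C:1]#[N+:8][O-:3].COc1ccc(C[C:7]#[CH:2])cc1>>COc1ccc(C[c:7]2[o:3][n:8][c:1](Cl)[cH:2]2)cc1`? As drawn, from left to right, this step is a 1,3-dipolar cycloaddition of a nitrile oxide to an alkyne. Start with the new bonds, which you can read straight off the labels: two bonds form, C1-C2 and O3-C7. And what breaks? Nothing in the drawing comes apart: every atom bonded on the left keeps the same neighbours on the right. So look at the old bonds between those neighbours. C1-N8 is drawn as a triple bond in the nitrile oxide, and C2-C7 is drawn as a triple bond in the alkyne. N8-O3 is a single line on both sides of the arrow, so the drawing tells you nothing about it.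

Now, what sits on the reacting atoms? In the nitrile oxide, the chain runs from chlorine through C1 and N8 to O3. C1 carries the chlorine, N8 carries the formal positive charge, and O3 carries the formal negative charge. In the alkyne, C2 is the terminal carbon and carries one hydrogen. C7 is the inner carbon and carries a methylene group. That methylene leads to a benzene ring, which has a methoxy group para to it.

Which end meets which? As drawn, C1 is joined to C2, the end with the hydrogen, and O3 is joined to C7, the end with the methylene. And what is new in the product? A five-membered ring of O3, N8, C1, C2 and C7, drawn with no formal charges, with chlorine on C1, hydrogen on C2 and the methylene on C7.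

Electronic energies in the gas phase, barriers from the separated molecules; both levels on geometries from B3LYP-D3(BJ)/def2-SVP. Between B3LYP-D3(BJ)/def2-SVP and B3LYP-D3(BJ)/def2-TZVP this step's barrier moves by +1.7 kcal/mol: from 5.3 kcal/mol to 7.0 kcal/mol. Eight of ten of the 118 steps of its class computed alike show a move between +2.1 kcal/mol and +3.7 kcal/mol, with a median of +2.8 kcal/mol: this step lies under the lower end of that span. Add the class's median to a barrier at B3LYP-D3(BJ)/def2-SVP: in eight of ten or more of these steps the sum lay within 0.9 kcal/mol of the barrier at B3LYP-D3(BJ)/def2-TZVP; on a next step of the class allow for as much. For this step the sum did not come within the allowance: 8.1 kcal/mol, 1.1 kcal/mol from its barrier at B3LYP-D3(BJ)/def2-TZVP; without the median added the miss is 1.7 kcal/mol; this step is itself among the 118 steps counted.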